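Notes to self: one saddle point, several barriers.

The reactant `COc1cccc(C2=CC(=O)C2)c1` is a four-membered ring ketone with an aryl ring attached, and that aryl ring carries a methoxy group meta to the point of attachment. The whole step, with labels: `COc1cccc([C:2]2=[CH:9][C:8](=O)[CH2:7]2)c1>>COc1cccc([C:2]([CH:9]=[C:8]=O)=[CH2:7])c1`. C2 bears the aryl ring and is double-bonded to C9, which carries one hydrogen. C8 is the carbonyl carbon, bonded to C9 on one side and to the methylene carbon C7 on the other, and C7 closes the ring back to C2. From the drawing, C8-C7 breaks. C8-C9 rises to a double bond, C2-C7 rises to a double bond, and C9-C2 drops to a single bond.

As drawn, from left to right, this step is an electrocyclic ring opening of a cyclobutenone to a vinylketene.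

Open questions for this one. How high is the climb to the saddle point? How far does that number move when the kind of energy changes? And from which minimum does the count begin?

Convention for these notes: barriers are counted from the reactant at its lowest located minimum; unless something else is named they are given in electronic energy, in the gas phase, at ωB97M-V/def2-TZVP//B3LYP-D3(BJ)/def2-SVP.

Starting with the bare electronic energy, the calculation gives a barrier of 28.1 kcal/mol at ωB97M-V/def2-TZVP//B3LYP-D3(BJ)/def2-SVP in the gas phase, in electronic energy, above the reactant at its lowest located minimum. Zero-point energy comes in next, with a barrier of 26.4 kcal/mol at ωB97M-V/def2-TZVP//B3LYP-D3(BJ)/def2-SVP in the gas phase, in electronic energy with zero-point energy, above the reactant at its lowest located minimum. Seen as a shift, at B3LYP-D3(BJ)/def2-SVP in the gas phase, electronic energy with zero-point energy in place of electronic energy lowers the barrier, counted from the reactant at its lowest located minimum, by 1.7 kcal/mol. Enthalpy gives a barrier of 26.5 kcal/mol at ωB97M-V/def2-TZVP//B3LYP-D3(BJ)/def2-SVP in the gas phase, in enthalpy, above the reactant at its lowest located minimum. The harmonic free energy comes to a barrier of 26.5 kcal/mol at ωB97M-V/def2-TZVP//B3LYP-D3(BJ)/def2-SVP in the gas phase, in free energy (harmonic, 1 atm), above the reactant at its lowest located minimum. Seen as a shift again, at B3LYP-D3(BJ)/def2-SVP in the gas phase, free energy (harmonic, 1 atm) in place of electronic energy lowers the barrier, counted from the reactant at its lowest located minimum, by 1.6 kcal/mol. With the low modes treated after Grimme, the saddle point has a barrier of 26.5 kcal/mol at ωB97M-V/def2-TZVP//B3LYP-D3(BJ)/def2-SVP in the gas phase, in free energy (low modes after Grimme, 1 atm), above the reactant at its lowest located minimum.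

The standard state is the fixed concentration or pressure assigned to each species when its free energy is quoted. On the molar standard state, the harmonic treatment has a barrier of 26.5 kcal/mol at ωB97M-V/def2-TZVP//B3LYP-D3(BJ)/def2-SVP in the gas phase, in free energy (harmonic, 1 M), above the reactant at its lowest located minimum. The Grimme treatment on that same standard state has a barrier of 26.5 kcal/mol at ωB97M-V/def2-TZVP//B3LYP-D3(BJ)/def2-SVP in the gas phase, in free energy (low modes after Grimme, 1 M), above the reactant at its lowest located minimum.

Now the starting point of the count. Everything so far stands on the reactant at its lowest located minimum, and there is one reacting molecule here, so no complex of two partners enters. The path has a minimum of its own at its reactant end. Counted from there, the climb comes out as a barrier of 27.9 kcal/mol at ωB97M-V/def2-TZVP//B3LYP-D3(BJ)/def2-SVP in the gas phase, in electronic energy, above the minimum at the reactant end of the path.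

Last question: where does the step lead?

The opening has a reaction energy of 2.5 kcal/mol at ωB97M-V/def2-TZVP//B3LYP-D3(BJ)/def2-SVP in the gas phase, in electronic energy, between the minima at the two ends of the path. The opening shows a reaction energy of 2.0 kcal/mol at B3LYP-D3(BJ)/def2-SVP in the gas phase, in electronic energy, between the minima at the two ends of the path.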